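How high is the barrier of the step `C1C[N+:5]([O-:7])=[CH:2]C1.C[C:6]#[C:3]c1cccnc1>>C[C:6]1=[C:3](c2cccnc2)[O:7][N:5]2CCC[C@@H:2]21`, and how far does its value differ from one level of theory to another on a single set of optimised structures?

Two bonds form, C2-C6 and O7-C3, and no drawn link between two atoms breaks outright. C2-N5 drops to a single bond. C6-C3, drawn triple in the reactant, stands as a double bond in the product. The step drawn here, read from left to right, is a 1,3-dipolar cycloaddition of a nitrone to an alkyne. In the first reactant, C2 and N5 belong to a ring of five atoms, closed by three methylene carbons, and O7 hangs on N5. The formal charges sit on N5 and O7, plus and minus. In the second reactant, C6 carries the methyl group and C3 carries the pyridine ring. The new bonds therefore join the methyl-bearing carbon to C2 and the pyridine-bearing carbon to O7. The product contains a new ring of five atoms, C2, C6, C3, O7 and N5, fused to the old ring along C2-N5, and its drawing shows no formal charges.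

The saddle point and the minima on both sides were optimised at B3LYP-D3(BJ)/def2-SVP. At the saddle point the reacting atoms form a ring of five atoms. Two questions are open: how high is this saddle point, and what is the reaction energy of the whole step? A third follows from the levels themselves: what does each one give on these same structures?

The setting, unless another is named: electronic energy, B3LYP-D3(BJ)/def2-SVP, the gas phase, with a barrier measured from the separated molecules. The level of the optimisation gives a barrier of 9.0 kcal/mol at B3LYP-D3(BJ)/def2-SVP in the gas phase, in electronic energy, above the separated molecules. For the whole step it gives a -46.1 kcal/mol reaction energy at B3LYP-D3(BJ)/def2-SVP in the gas phase, in electronic energy, between the separate, relaxed molecules of the two sides.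

A single point on those structures places the saddle point at a barrier of 8.0 kcal/mol at PBE0-D3(BJ)/def2-SVP//B3LYP-D3(BJ)/def2-SVP in the gas phase, in electronic energy, above the separated molecules. The full step comes to a -52.7 kcal/mol reaction energy at PBE0-D3(BJ)/def2-SVP//B3LYP-D3(BJ)/def2-SVP in the gas phase, in electronic energy, between the separate, relaxed molecules of the two sides. From B3LYP-D3(BJ)/def2-SVP to PBE0-D3(BJ)/def2-SVP//B3LYP-D3(BJ)/def2-SVP the barrier, counted from the separated molecules, moves by 1.0 kcal/mol: the two values count as about the same; both barriers are in electronic energy in the gas phase.

The remaining single point on the same structures has the saddle point at a barrier of 13.7 kcal/mol at ωB97M-V/def2-TZVP//B3LYP-D3(BJ)/def2-SVP in the gas phase, in electronic energy, above the separated molecules. For the full step it yields a -47.6 kcal/mol reaction energy at ωB97M-V/def2-TZVP//B3LYP-D3(BJ)/def2-SVP in the gas phase, in electronic energy, between the separate, relaxed molecules of the two sides. From B3LYP-D3(BJ)/def2-SVP to ωB97M-V/def2-TZVP//B3LYP-D3(BJ)/def2-SVP the barrier, counted from the separated molecules, rises by 4.7 kcal/mol; both barriers are in electronic energy in the gas phase.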